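`CC(=O)O/[CH:1]=[CH:7]/[CH:2]=[CH2:4].N#C/[CH:3]=[CH:8]/C#N`

I start with the ring. At the saddle point the reacting atoms form a ring of six: C1, C7, C2, C4, C3, C8. I read them off the reaction, `CC(=O)O/[CH:1]=[CH:7]/[CH:2]=[CH2:4].N#C/[CH:3]=[CH:8]/C#N>>CC(=O)O[C@H:1]1[CH:7]=[CH:2][CH2:4][C@@H:3](C#N)[C@@H:8]1C#N`.

The diene is `[CH2:4]=[CH:2]/[CH:7]=[CH:1]/OC(C)=O`. C1 carries the acetoxy group. C4 is the open methylene end. The other molecule is `N#C/[CH:3]=[CH:8]/C#N`, with one cyano group on C3 and one on C8.

Now the bonds. C4-C3 forms. C1-C8 forms. That closes the carbon chain into the product `CC(=O)O[C@H:1]1[CH:7]=[CH:2][CH2:4][C@@H:3](C#N)[C@@H:8]1C#N`. Inside the diene, C4-C2 drops to a single bond. C7-C1 drops to a single bond. C2-C7 rises to a double bond. In the dinitrile, C3-C8 drops to a single bond. Six changes, all in one step. I commit to that and move on.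

The saddle point and the minima on both sides were optimised at B3LYP-D3(BJ)/def2-SVP. Each other level is a single point on those geometries. What I ask now is this. How high is the barrier? How does the number differ when the level is changed? Which way does each shift go, and by how much?

I need a convention before any energy: the level is B3LYP-D3(BJ)/def2-SVP in the gas phase and the energies are given in electronic energy, unless something else is named; a barrier is counted from the separated molecules.

I take the shifts one level after another. I begin with the other level that keeps the geometry's basis set: going from B3LYP-D3(BJ)/def2-SVP to PBE0-D3(BJ)/def2-SVP//B3LYP-D3(BJ)/def2-SVP, in electronic energy in the gas phase, lowers the barrier, counted from the separated molecules, by 1.9 kcal/mol. Next, a level with another basis set: going from B3LYP-D3(BJ)/def2-SVP to M06-2X/6-31G(d)//B3LYP-D3(BJ)/def2-SVP, in electronic energy in the gas phase, raises the barrier, counted from the separated molecules, by 2.0 kcal/mol. Then the remaining level: going from B3LYP-D3(BJ)/def2-SVP to ωB97X-D/def2-TZVP//B3LYP-D3(BJ)/def2-SVP, in electronic energy in the gas phase, raises the barrier, counted from the separated molecules, by 7.6 kcal/mol.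

Now the barriers themselves, in the same order. At the geometry's own level the calculation finds a barrier of 9.6 kcal/mol in electronic energy above the separated molecules at B3LYP-D3(BJ)/def2-SVP in the gas phase. The single point that comes next yields a barrier of 7.7 kcal/mol in electronic energy above the separated molecules at PBE0-D3(BJ)/def2-SVP//B3LYP-D3(BJ)/def2-SVP in the gas phase. After it I note a barrier of 11.6 kcal/mol in electronic energy above the separated molecules at M06-2X/6-31G(d)//B3LYP-D3(BJ)/def2-SVP in the gas phase. The remaining single point has a barrier of 17.1 kcal/mol in electronic energy above the separated molecules at ωB97X-D/def2-TZVP//B3LYP-D3(BJ)/def2-SVP in the gas phase.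

What does the step release? I go through the levels again. The optimised structures yield a reaction energy of -43.4 kcal/mol in electronic energy between the separate, relaxed molecules of the two sides at B3LYP-D3(BJ)/def2-SVP in the gas phase. Next comes a reaction energy of -53.1 kcal/mol in electronic energy between the separate, relaxed molecules of the two sides at PBE0-D3(BJ)/def2-SVP//B3LYP-D3(BJ)/def2-SVP in the gas phase. Then I have a reaction energy of -50.6 kcal/mol in electronic energy between the separate, relaxed molecules of the two sides at M06-2X/6-31G(d)//B3LYP-D3(BJ)/def2-SVP in the gas phase. The list closes with a reaction energy of -44.9 kcal/mol in electronic energy between the separate, relaxed molecules of the two sides at ωB97X-D/def2-TZVP//B3LYP-D3(BJ)/def2-SVP in the gas phase.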